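Student: When someone quotes "the barrier" of this cycloaddition, which number do they mean?

Tutor: Look at the drawn structures before any number. The diene `CC[C:7]1=[CH:6][CH:9]=[CH:2]C1` is a five-membered ring, and C7 at one end of its diene unit bears an ethyl group, while C2 at the other end bears only hydrogen. In `[CH2:4]=[C:5](Br)C=O`, C5 bears both the bromine and the aldehyde group, and C4 is a plain methylene end. C7-C4 forms and C2-C5 forms. C7-C6, C9-C2 and C4-C5 each drop to a single bond, and C6-C9 rises to a double bond. At the transition state the reacting atoms make a ring of six, in the exo arrangement, with the aldehyde's carbonyl group s-cis to the C4-C5 double bond.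

The forecaster reasoned that aldehyde and bromine pull electron density from the alkene, so that the addition should be quick next to that of a plain alkene. It reasoned that the ring-locked diene with its alkyl group should help as well. It expected this pairing of ends and the exo approach to cost something against the best alternative. For the reaction energy, the forecaster argued that trading two pi bonds for two sigma bonds should release much energy, and that the new quaternary carbon close to the ethyl-bearing bridgehead should take a little of it back.

Now the convention: barriers are counted from the separated molecules; unless something else is named they are given in electronic energy, in the gas phase, at ωB97M-V/def2-TZVP//B3LYP-D3(BJ)/def2-SVP. For the saddle point the calculation gives a 10.4 kcal/mol barrier in electronic energy above the separated molecules at ωB97M-V/def2-TZVP//B3LYP-D3(BJ)/def2-SVP in the gas phase. The blind forecast of 13.5 kcal/mol for the barrier in electronic energy above the separated molecules at ωB97M-V/def2-TZVP//B3LYP-D3(BJ)/def2-SVP in the gas phase was 3.1 kcal/mol too high. On the energy of the whole step, the blind forecast of -32.0 kcal/mol for the reaction energy in electronic energy between the separate, relaxed molecules of the two sides at ωB97M-V/def2-TZVP//B3LYP-D3(BJ)/def2-SVP in the gas phase was 0.1 kcal/mol too low, which counts as a hit.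

Next, the kind of energy. Zero-point energy comes in with a 12.2 kcal/mol barrier in electronic energy with zero-point energy above the separated molecules at ωB97M-V/def2-TZVP//B3LYP-D3(BJ)/def2-SVP in the gas phase. The thermal terms lead to an 11.6 kcal/mol barrier in enthalpy above the separated molecules at ωB97M-V/def2-TZVP//B3LYP-D3(BJ)/def2-SVP in the gas phase. The same saddle point then has a 25.8 kcal/mol barrier in free energy (harmonic, 1 atm) above the separated molecules at ωB97M-V/def2-TZVP//B3LYP-D3(BJ)/def2-SVP in the gas phase. With the low modes treated differently, the result is a 26.2 kcal/mol barrier in free energy (low modes after Grimme, 1 atm) above the separated molecules at ωB97M-V/def2-TZVP//B3LYP-D3(BJ)/def2-SVP in the gas phase. The standard state of a free energy for dissolved species is a fixed concentration of one mole per litre for each species, in place of a fixed gas pressure. In that state one finds a 23.9 kcal/mol barrier in free energy (harmonic, 1 M) above the separated molecules at ωB97M-V/def2-TZVP//B3LYP-D3(BJ)/def2-SVP in the gas phase.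

Then the level, on unchanged geometries: the barrier in electronic energy above the separated molecules in the gas phase, always with the saddle point and the minima on both sides as optimised at B3LYP-D3(BJ)/def2-SVP, comes to 3.8 kcal/mol at B3LYP-D3(BJ)/def2-SVP, 3.1 kcal/mol at B3LYP-D3(BJ)/6-31G(d), 6.6 kcal/mol at M06-2X/6-31G(d), 7.8 kcal/mol at ωB97X-D/def2-SVP and 10.4 kcal/mol at ωB97M-V/def2-TZVP. Finally the medium: going from the gas phase to the SMD (solvation model based on density) continuum model of toluene at B3LYP-D3(BJ)/def2-SVP, in electronic energy, raises the barrier, counted from the separated molecules, by 1.6 kcal/mol, and going from the gas phase to the SMD (solvation model based on density) continuum model of acetonitrile at B3LYP-D3(BJ)/def2-SVP, in electronic energy, raises the barrier, counted from the separated molecules, by 2.0 kcal/mol.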